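Which bonds have to be made, which bonds change their order, and what stands at the labelled atoms in `CC(=O)[N-:4][N+:2](C)=[CH2:9].CCO[C:7]#[CH:3]>>CCO[C:7]1=[CH:3][N:4](C(C)=O)[N:2](C)[CH2:9]1`?

As drawn, from left to right, this step is a 1,3-dipolar cycloaddition of an azomethine imine to an alkyne.

Two bonds have to be made: C9-C7 and N4-C3. No bond breaks outright, and the other two changes are changes of order. C9-N2, a double bond in `C=[N+](C)[N-]C(C)=O`, drops to a single bond. C7-C3, a triple bond in `C#COCC`, drops to a double bond.

The azomethine imine offers a chain of three heavy atoms, C9, N2 and N4, and the two ends of that chain are the atoms that take up new bonds. C9 is a methylene end with two hydrogens, joined to N2 by the double bond. N2, the middle atom of the chain, carries a methyl group and a formal positive charge. N4 is joined to N2 by a single bond, carries an acetyl group through the carbonyl carbon, and bears a formal negative charge.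

The alkyne offers its two carbons. C7 carries an ethoxy group through the oxygen atom. C3 is the terminal carbon and carries one hydrogen. As drawn, the methylene end C9 bonds to the ethoxy-bearing C7, and the acetyl-bearing N4 bonds to the hydrogen-bearing C3.

What is new in `CCO[C:7]1=[CH:3][N:4](C(C)=O)[N:2](C)[CH2:9]1` is a five-membered ring of C7, C3, N4, N2 and C9, closed by the two new bonds. Its one double bond lies between the ethoxy-bearing carbon and the carbon with the hydrogen, and both formal charges are gone, with the acetyl group on one ring nitrogen and the methyl group on the other.

B3LYP-D3(BJ)/def2-SVP, gas phase, for energies, geometries and harmonic frequencies alike; in this class two molecules meet at the saddle point, and both barriers count from the separated molecules.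

The energy that vibrations keep at absolute zero, the zero-point energy, differs between starting point and saddle point: that difference is added.

A correction of +0.7 kcal/mol leads from 8.4 kcal/mol in electronic energy to 9.1 kcal/mol with zero-point energy.

54 reactions counted for the class: a median correction of +1.0 kcal/mol, four in five between +0.7 kcal/mol and +1.2 kcal/mol.

For a further reaction of the class: its electronic barrier plus 1.0 kcal/mol, margin 0.3 kcal/mol: enough in at least four of five counted reactions.

This reaction's own sum, 9.4 kcal/mol, misses the computed 9.1 kcal/mol by 0.3 kcal/mol: inside the margin.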